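Begin at the reactant end of the path, before any bond has started to change, with the reaction as drawn: `C[C@@H:9]1[N:2]=[N:8][CH2:7][CH:6]=[C:4]1Cl>>C/[CH:9]=[C:4](\Cl)[CH:6]=[CH2:7].[N:2]#[N:8]`. The step drawn here, read from left to right, is a retro-Diels-Alder loss of dinitrogen from a 3,6-dihydropyridazine to a diene.

The reactant `C[C@@H:9]1[N:2]=[N:8][CH2:7][CH:6]=[C:4]1Cl` is a six-membered ring of four carbon atoms and two nitrogen atoms. Going round it from the stereocentre, the ring runs C9, N2, N8, C7, C6, C4, and C4 is bonded back to C9. N2 and N8 are neighbours joined by a double bond, and neither nitrogen bears a substituent. The other double bond of the ring joins C4 and C6. C7 and C9 are the two saturated ring carbons, one on each side of the nitrogen pair: C7 links N8 to C6, and C9 links N2 to C4. C7 is a methylene carbon with two hydrogens. C9 bears one hydrogen and a methyl group. C4 carries the chlorine atom, and C6 carries one hydrogen.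

Two molecules stand at the product end. One is dinitrogen, `[N:2]#[N:8]`, made of N2 and N8 alone. The other is the open-chain diene `C/[CH:9]=[C:4](\Cl)[CH:6]=[CH2:7]`, whose carbon chain runs C9, C4, C6, C7, with the methyl group on C9, the chlorine atom on C4 and a methylene end at C7.

Two bonds break: C9-N2 and C7-N8. These are the two single bonds that tie the nitrogen pair to the carbon skeleton, so their loss releases N2 and N8 as one molecule. No bond between new partners forms, as every bond that gains order is already present in the reactant. N8-N2 rises to a triple bond. C9-C4 rises to a double bond, C6-C7 rises to a double bond, and C4-C6 drops to a single bond. Along the four carbon atoms, the double bond of the reactant thus gives way to two double bonds at the outer pairs. C9, a stereocentre in the reactant, is a doubly bonded carbon in the diene. The two carbon atoms that part from nitrogen bear different groups: C9 holds the methyl group and stands next to the chlorine-bearing C4, whereas C7 holds only hydrogens and stands next to C6.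

Energies are electronic, at B3LYP-D3(BJ)/def2-SVP in the gas phase, counted from the minimum at the reactant end of the path; how far a bond has come means the share made of its change in Wiberg bond order between the path's two ends. This step's barrier is 8.2 kcal/mol and its reaction energy -33.3 kcal/mol. The saddle point has C9-N2 at 1.86 Å (bond order 0.56) and C7-N8 at 1.79 Å (bond order 0.61). The 274 steps of its class, computed alike, have a median of 38% for how far the two breaking bonds have come at the saddle point, and eight of ten lie between 35% and 41%; here it is 37% on the mean: this step lies inside that span. Of these steps the half with a reaction energy of -31.5 kcal/mol or under has its saddle points at a median of 38%, the other half at 39%: within a point of each other: in this class the two halves do not part; this step is of the more downhill half. Three classes, computed alike and ordered by their median reaction energies, each with that median and, behind it, the median of how far the bonds have come at its saddle points: this step's own class, 274 steps: -31.5 kcal/mol, 38%; 90 steps of the kind a Wolff rearrangement: -23.2 kcal/mol, 40%; 409 steps of the kind a retro-hetero-Diels-Alder loss of carbon dioxide from a 3,6-dihydro-2-pyranone to a diene: -0.4 kcal/mol, 53%. A next step of this step's class has 3 points to allow for around the class's median: eight of ten or more of its steps keep within that. At the more reliable ωB97M-V/def2-TZVP the median reaction energy for the Wolff rearrangement would be about -33 kcal/mol in place of -23.2 kcal/mol.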